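Notes to self on one step: `Clc1ccc([CH:1]=[N+:8]=[N-:6])cc1.C[C:3]#[C:7]C=O>>C[C:3]1=[C:7](C=O)[N:6]=[N:8][C@@H:1]1c1ccc(Cl)cc1`.

The forecaster's first thought on seeing these structures was that C1 should be the nucleophilic end of the diazo unit. It reasoned that the aryl ring would enrich C1 further, which is probably mistaken, as such a ring tends to draw electron density away from a diazo carbon. The aldehyde on C7 was expected to polarise the triple bond. The forecaster judged that the methyl-bearing C3 would be the electrophilic position and that C7 would stay relatively electron rich. From there it expected C1 to attack C3 first and N6 to trail behind in bonding to C7. The transition state should then show C1-C3 well along and N6-C7 much longer, with the bond to C7 still largely unformed.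

For the barrier, the forecaster reasoned that a reactive aryl diazo carbon and an aldehyde-activated triple bond should leave a small frontier orbital gap. It expected that activation to outweigh the distortion cost of the alkyne and the hindrance from the methyl group at C3. The forecaster reasoned that a strongly exothermic step with its second bond barely started should have an early transition state.

Now back to the drawing, and then the calculation. As drawn, from left to right, this step is a 1,3-dipolar cycloaddition of a diazo compound to an alkyne. Partner A is `[N-:6]=[N+:8]=[CH:1]c1ccc(Cl)cc1`, which bears C1, N6 and N8, and partner B is `C[C:3]#[C:7]C=O`, which bears C3 and C7. C1 carries the chlorinated aryl ring and one hydrogen, N8 sits between C1 and N6, C3 carries the methyl group and C7 carries the aldehyde group. Two bonds form, C1-C3 and N6-C7, and they close a ring of five atoms: C1, C3, C7, N6 and N8. C1-N8 drops to a single bond and C3-C7 drops from a triple to a double bond in the same step.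

For all that comes next, the charges are IAO charges and the bond orders are of Wiberg's kind, in the IAO basis, at B3LYP-D3(BJ)/def2-SVP. Along the path the bonds change in one stage. The transition state has a single imaginary frequency of 413i cm-1. In that mode, C1-C3 makes up 73% of the stretching of the two forming bonds in the imaginary mode, and N6-C7 makes up 27% of the stretching of the two forming bonds in the imaginary mode.

How stretched are the forming bonds at the transition state? The carbon-carbon contact comes first in my notes: the optimised structure has C1-C3 measuring 2.12 Å at the transition state, against C1-C3 measuring 1.51 Å at the product end of the path. The blind forecast of 2.25 Å for C1-C3 at the transition state proved 0.13 Å too long, which counts as a hit. The nitrogen-carbon contact is the next thing to look at, and there the structure has N6-C7 measuring 2.42 Å, against N6-C7 measuring 1.44 Å at the product end of the path. The blind forecast of 2.70 Å for N6-C7 at the transition state proved 0.28 Å too long.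

Lengths are one measure, and bond orders are another. The two new bonds show C1-C3 with a bond order of 0.37 and N6-C7 with a bond order of 0.20. The other ring bonds show C1-N8 with a bond order of 1.22, C3-C7 with a bond order of 2.39 and N6-N8 with a bond order of 2.33. In terms of progress, C1-C3 stands at 37% of its change in bond order, and N6-C7 stands at 19% of its change in bond order. On average the two forming bonds stand at 28% of their change in bond order. The blind forecast that the transition state would be early holds: the transition state is early. At the transition state, C1-C3 is further along than N6-C7, and the structure has a synchronicity of 0.68 at the transition state.

Which way does charge move on the way up? Partner A has given up 0.18 e of charge at the transition state, and partner B has taken up 0.18 e of charge at the transition state. Atom by atom, the path has C1 with a charge of -0.23 e at the reactant end of the path and C1 with a charge of -0.11 e at the transition state. For the atom it bonds to, the path has C3 with a charge of 0.04 e at the reactant end of the path and C3 with a charge of -0.03 e at the transition state. The frontier orbitals worth writing down are the HOMO of partner A at -5.7 eV at B3LYP-D3(BJ)/def2-SVP and the LUMO of partner B at -1.8 eV at B3LYP-D3(BJ)/def2-SVP. The gap from the HOMO of partner B to the LUMO of partner A at B3LYP-D3(BJ)/def2-SVP, 5.5 eV, is larger than the gap from the HOMO of partner A to the LUMO of partner B at B3LYP-D3(BJ)/def2-SVP, 3.9 eV.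

Now the energies. Unless the sentence names something else, read every energy as electronic energy with zero-point energy at ωB97M-V/def2-TZVP on geometries from B3LYP-D3(BJ)/def2-SVP in the gas phase and every barrier as measured from the separated molecules. Getting each molecule into its transition-state shape has a price: the electronic distortion energy of partner A at B3LYP-D3(BJ)/def2-SVP in the gas phase, 17.3 kcal/mol, is larger than that of partner B, 11.2 kcal/mol. On the other side stands an electronic interaction energy of -18.4 kcal/mol between the two distorted partners at the transition state at B3LYP-D3(BJ)/def2-SVP in the gas phase. Over the whole step the calculation has a reaction energy of -51.1 kcal/mol between the separate, relaxed molecules of the two sides, in electronic energy with zero-point energy at ωB97M-V/def2-TZVP//B3LYP-D3(BJ)/def2-SVP in the gas phase.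

How high is the climb? The plain electronic figure is a barrier of 10.0 kcal/mol above the separated molecules, in electronic energy at B3LYP-D3(BJ)/def2-SVP in the gas phase. The figure I wanted all along is a barrier of 14.2 kcal/mol above the separated molecules, in electronic energy with zero-point energy at ωB97M-V/def2-TZVP//B3LYP-D3(BJ)/def2-SVP in the gas phase. The blind forecast of 9.0 kcal/mol for the barrier in electronic energy with zero-point energy above the separated molecules at ωB97M-V/def2-TZVP//B3LYP-D3(BJ)/def2-SVP in the gas phase proved 5.2 kcal/mol too low.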